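`O=S(N(Cc1ccccc1)[C@H:1]([CH:4]1[CH2:8][CH2:2][NH:7][CH2:3][CH2:6]1)C(=O)NO)(c1ccc(cc1)OC)=O`

The moving part is the saturated ring C6-C3-N7-C2-C8-C4, and the whole molecule carries it as a substituent-bearing amine ring: `O=S(N(Cc1ccccc1)[C@H:1]([CH:4]1[CH2:8][CH2:2][NH:7][CH2:3][CH2:6]1)C(=O)NO)(c1ccc(cc1)OC)=O`. N7 is a secondary amine nitrogen bonded to C3, C2 and H7, and these bonds set the angles read later. C4 is bonded to C6, C8 and C1, and C1 bears the sulfonamide nitrogen and the hydroxamic acid arm. A benzyl group and a sulfonyl group both sit on that sulfonamide nitrogen, and the sulfonyl sulfur carries a benzene ring with a methoxy group opposite it. No bond forms or breaks: this is a piperidine ring passing out of its chair. The ring begins as a chair and finishes as a twist-boat. The chair is the one in which H7 on N7 is equatorial and C1 on C4 is equatorial. Both geometries and energies were obtained with OrbMol v2, a neural network potential.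

The forecaster started from the familiar cost of taking a saturated amine ring out of a chair, with a path over a crest where several ring bonds nearly eclipse and the angles are strained, then down into a shallow twist-boat basin that retains some eclipsing and cross-ring crowding. Swapping a ring carbon for N7 was judged to trim the torsional strain a little, as H7 is the only substituent on that atom, without changing the cost in kind. The heavy group on C4 was taken to start equatorial and to stay pseudo-equatorial in the twist-boat, sparing it any severe axial passage. Even so, the branching at C4 and the crowding at C1 seemed to stiffen the ring torsions around C4, and the shifting contacts of C1 with C6 and C8 were thought to add a small penalty at the crest. The forecaster also weighed an attraction in the gas phase between the N7 lone pair and the acidic hydroxamic hydrogens in the end form, but the reach looked poor and the relief slight. The final call was a moderate barrier, with an end form well below the crest and eased a little by relaxation of the side chain.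

The potential was fitted to ωB97M-V/def2-TZVPD. Geometric readings follow the ring along this path, at the nitrogen and across the whole ring. At the saddle point the sum of the three bond angles at N7 comes to 343°; it is about 330° in the chair and about 330° in the twist-boat. The ring's puckering amplitude is 0.59 Å in the chair, 0.58 Å at the transition state and 0.75 Å in the twist-boat. Values are gas-phase electronic energy, measured from the starting minimum. The ring climbs over a barrier of 11.4 kcal/mol. One initial conformer stands behind the barrier. For the barrier the guess came to 10.5 kcal/mol, 0.9 kcal/mol too low. The second minimum sits 6.2 kcal/mol above the first, leaving 5.2 kcal/mol for the reverse step. For the end minus the start the guess came to 5.2 kcal/mol, 1.0 kcal/mol too low. Other ways out of this chair, and the other chair, were not computed.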